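In `[CH:7]#[N+:9][CH2-:4].C1CC1[CH:5]=[CH2:1]>>C1CC1[C@@H:5]1[CH2:4][N:9]=[CH:7][CH2:1]1` the bonds to be made are C7-C1 and C4-C5. As drawn, from left to right, this step is a 1,3-dipolar cycloaddition of a nitrile ylide to an alkene. The ylide is a chain of three heavy atoms: C7 bears one hydrogen and is triple-bonded to N9, which carries the positive charge, and N9 is singly bonded to C4, a methylene carbon with the negative charge. The alkene is vinylcyclopropane, whose C1 is a terminal methylene end and whose C5 bears one hydrogen and the cyclopropyl ring. C1-C5 drops to a single bond. The new ring has five atoms, C1, C5, C4, N9 and C7, is uncharged as drawn, and holds a carbon-nitrogen double bond between N9 and C7; C5 is now a stereocentre bearing the cyclopropyl ring. On geometries from B3LYP-D3(BJ)/def2-SVP throughout: electronic energies in the gas phase, with barriers from the separated molecules. Between B3LYP/def2-SVP and B3LYP-D3(BJ)/def2-SVP this step's barrier moves by -6.0 kcal/mol: from 12.2 kcal/mol to 6.2 kcal/mol. The moves of 250 steps computed alike in its class have the median -7.2 kcal/mol; eight of ten are found in the span from -8.7 kcal/mol to -6.1 kcal/mol: this step lies over the upper end of that span. Take the barrier at B3LYP/def2-SVP of a next step computed alike and add the median of its class; the barrier at B3LYP-D3(BJ)/def2-SVP should lie within 1.5 kcal/mol of that: among the steps counted the allowance covered eight of ten or more. Left as they are, this step's two barriers are 6.0 kcal/mol apart; after the median is added the sum, 5.0 kcal/mol, stands 1.2 kcal/mol away, within the allowance; that allowance is the span's longer side from the median: a step can lie beyond the end nearer the median and within the allowance. This step is one of the 250 steps counted.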